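What happens, bond by bond, in this reaction of an acid with an alcohol, and how high is its barrier?

Let us go slowly and begin with the drawing itself: `C[C:4](O)=[O:7].C=[CH:8][CH:9](C)[OH:6]>>C[CH:9]=[O:6].C=[CH:8][C:4](C)(O)[OH:7]`. On the left stands `C[C:4](=[O:7])O`, where C4 carries a methyl group and a hydroxyl group and is double-bonded to O7. Beside it stands `C=[CH:8][CH:9](C)[OH:6]`. Its C9 carries a methyl group, the oxygen O6 with its hydrogen H6, and C8, the inner carbon of a vinyl group. On the right, `C[CH:9]=[O:6]` has C9 double-bonded to O6, with the methyl group of C9 still attached. Next to it, `C=[CH:8][C:4](C)(O)[OH:7]` has C4 holding four groups: its methyl group, two hydroxyl groups and the vinyl group, joined through C8.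

Now compare the two sides atom by atom. C8-C4 forms and H6-O7 forms, while C9-C8 breaks and O6-H6 breaks, so two bonds form and two break. C9-O6 rises to a double bond, and C4-O7 drops to a single bond. Notice what stays put: both methyl groups and the hydroxyl group on C4 are spectators in the drawing, and the methylene end of the vinyl group keeps its double bond to C8. The reacting atoms H6, O7, C4, C8, C9 and O6 form a ring of six atoms at the transition state.

Before any numbers, here is how a forecaster reasoned from the structures alone. The forecaster reasoned that two hydroxyl groups on one carbon should be far less stable than the acid they replace, so the step should be strongly uphill. It reasoned that the transition state should then be late and should resemble the products. The forecaster argued that cutting an unactivated carbon-carbon bond should be costly, and it guessed a figure for the barrier from that cost. The forecaster pictured H6 in contact with O7 already in the complex, so it expected H6-O7 to change before O6-H6. The forecaster assumed that the proton should move ahead of the heavier carbon atoms, so it expected a path in two stages: the proton shift, then the exchange at carbon.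

Now we turn to the calculation and walk along the path from the reactant end. What follows is electronic energy at B3LYP-D3(BJ)/def2-SVP in the gas phase wherever nothing else is named, with each barrier counted from the complex of the two partners. The charges are IAO charges and the bond orders are of Wiberg's kind, in the IAO basis.

Take the stretch of the path in which the labelled bonds change, and begin near its start. Look at the gap between C8 and C4, at the gap between H6 and O7, and at the two bonds that must go. 1% into the stretch of the path in which the bonds change, the electronic energy at B3LYP-D3(BJ)/def2-SVP in the gas phase stands at 30.8 kcal/mol above the complex of the two partners; C8-C4 is 2.30 Å long (bond order 0.08), H6-O7 is 1.60 Å long (0.12), C9-C8 is 1.53 Å long (0.97), O6-H6 is 0.98 Å long (0.75).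

Take your time with those four entries, then move on toward the top of the climb. Where does the transition state lie? The transition state lies at 47% of the stretch of the path in which the bonds change. Look at the same four bonds at that saddle point. 47% into the stretch of the path in which the bonds change, the electronic energy at B3LYP-D3(BJ)/def2-SVP in the gas phase stands at 68.8 kcal/mol above the complex of the two partners; C8-C4 is 1.74 Å long (bond order 0.67), H6-O7 is 1.23 Å long (0.40), C9-C8 is 1.82 Å long (0.60), O6-H6 is 1.15 Å long (0.47). At 47% of that stretch the path is not yet at its end: the energy there lies 47.1 kcal/mol above the minimum at the product end of the path. The step carries a reaction energy of 21.7 kcal/mol in electronic energy between the minima at the two ends of the path at B3LYP-D3(BJ)/def2-SVP in the gas phase.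

How high is that saddle point? The calculation assigns the step a barrier in electronic energy above the complex of the two partners at B3LYP-D3(BJ)/def2-SVP in the gas phase that comes to 68.8 kcal/mol. Right beside it stands a barrier in electronic energy above the complex of the two partners at ωB97M-V/def2-TZVP//B3LYP-D3(BJ)/def2-SVP in the gas phase that comes to 72.7 kcal/mol. Concerning the height, the blind forecast of 55.0 kcal/mol for the barrier in electronic energy above the complex of the two partners at B3LYP-D3(BJ)/def2-SVP in the gas phase came out 13.8 kcal/mol too low. The blind forecast that the transition state would be late does not hold: judged by how far the bond changes have come, the transition state is central.

Do the two carbon bonds change together, or one after the other? Along the path C8-C4 changes before C9-C8. Here are the two places on the path to set side by side. C8-C4 reaches half of its change at 36% of the stretch of the path in which the bonds change, and C9-C8 reaches half of its change at 52% of that stretch.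

Turn next to the two bonds of H6. H6-O7 reaches half of its change at 48% of that stretch, and O6-H6 reaches half of its change at 48% of that stretch. On the sequence of this pair, the blind forecast that H6-O7 would change before O6-H6 along the path stays open: the calculation does not settle it.

And the overall shape of the path? The forecast that the path would run in two stages does not hold: the path has a single stage.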